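`C/[N:5]=[CH:1]/[C:8]([N+](=O)[O-])=[CH:6]\[O:7][C:4](C)=O>>C[N:5](/[CH:1]=[C:8](/[N+](=O)[O-])[CH:6]=[O:7])[C:4](C)=O`

`CO[C:8](/[CH:1]=[N:5]/C)=[CH:6]/[O:7][C:4](C)=O>>CO/[C:8](=[CH:1]/[N:5](C)[C:4](C)=O)[CH:6]=[O:7]`

The two reactions shown share their class: either one, taken from left to right as drawn, is a 1,5-shift of an acyl group from oxygen to nitrogen.

The one change between the two structures is the group on C8: a nitro group in the nitro member, a methoxy group in the methoxy member. The left-hand side of each reaction is an open chain. N5 carries a methyl group and is double-bonded to C1, C1 is singly bonded to C8, C8 is double-bonded to C6, and C6 is singly bonded to O7, which holds an acetyl group through its carbonyl carbon C4. The right-hand side of each is that chain with the acetyl group on N5 and an aldehyde group at the C6 end. N5-C4 forms and is present on the right-hand side alone. O7-C4 breaks. C1-C8 rises to a double bond, and C6-O7 rises to a double bond. N5-C1 drops to a single bond, and C8-C6 drops to a single bond. On both sides the changed group stands directly on C8, an atom of two of those double-to-single and single-to-double bonds. C1 and C6 are next to C8, N5 and O7 stand two bonds from it, and C4 stands three bonds from it.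

A difference of 1.0 kcal/mol or less is too close to call; above that, the lower reaction energy is the more negative or less positive one; only the level changes; the reaction energies stay electronic and in the gas phase; the same structures, those optimised at B3LYP-D3(BJ)/def2-SVP, are used at both levels; a reaction energy is, for both members, the difference between the reactant and the product, each at its lowest located minimum, left-hand side subtracted from right-hand side.

Taken at B3LYP-D3(BJ)/def2-SVP, the reaction energy is -14.1 kcal/mol in the nitro member's case and -8.3 kcal/mol in the methoxy member's; the two differ by 5.8 kcal/mol, with the nitro member the lower.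

The nitro member's reaction energy at ωB97M-V/def2-TZVP amounts to -11.0 kcal/mol, the methoxy member's to -5.1 kcal/mol; the two differ by 5.9 kcal/mol, with the nitro member the lower.

On paper, the methoxy member's reaction forwards and the nitro member's backwards add up to an exchange, whose energy is the methoxy member's reaction energy less the nitro member's.

Putting ωB97M-V/def2-TZVP in place of B3LYP-D3(BJ)/def2-SVP shifts the nitro member's reaction energy by +3.1 kcal/mol and the methoxy member's by +3.2 kcal/mol; with its sign, the difference is +5.8 kcal/mol before and +5.9 kcal/mol after the change, 0.1 kcal/mol apart.

For this class the count runs over 170 pairs, which draw on 149 reactions: one reaction energy shifts by 2.7 kcal/mol and a pair's difference by 0.5 kcal/mol (median sizes); in eight pairs out of ten the difference changes by 1.4 kcal/mol at most; for the 108 pairs that can be ranked at B3LYP-D3(BJ)/def2-SVP, the ranking at ωB97M-V/def2-TZVP is the same in 96, reversed in 1 and too close to call in 11; this pair is part of that count.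

Looking ahead to the next pair of this class, carry the difference at B3LYP-D3(BJ)/def2-SVP over unchanged; eight times out of ten the difference at ωB97M-V/def2-TZVP lies within 1.4 kcal/mol of that; in 96 of the 108 ranked pairs the lower member stays the same; for a single reaction energy the median shift is 2.7 kcal/mol, two times the difference's 0.5 kcal/mol or more; whether either level is right in itself, these counts do not say.

This pair's own difference changes by 0.1 kcal/mol between the two settings, within the rule's 1.4 kcal/mol; and the nitro member keeps the lower reaction energy from B3LYP-D3(BJ)/def2-SVP to ωB97M-V/def2-TZVP.

How often such an estimate holds was counted on some computed cases of the class; for further cases it may hold less often.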